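Bonds to make and break in `CCC[C:1]1=[CH:8][CH:5]=[CH:3][C@:9]1(C)[CH:4]=O>>CCC[C@@:1]1([CH:4]=O)[CH:8]=[CH:5][CH:3]=[C:9]1C`: C4-C1 forms and C4-C9 breaks. C4 is the formyl carbon, and it starts on C9, the ring carbon that also carries the methyl group. C1 is the ring neighbour of C9 and carries the propyl chain. In the product, C1 holds both the formyl group and the propyl chain, and C9 keeps the methyl group. The ring has five carbons on both sides. The double bonds move as well: C1-C8 drops to a single bond, C8-C5 rises to a double bond, C5-C3 drops to a single bond, and C9-C3 rises to a double bond. The step drawn here, read from left to right, is a [1,5]-sigmatropic shift of an acyl group around a cyclopentadiene ring.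

Open questions for later me. How high is the climb to the saddle point? How far does that number move when the kind of energy changes, and when the method changes on fixed geometries? How far does a solvent model move it? Where does the step end relative to its start?

Convention for everything below: unless something else is named, an energy here is an electronic energy at ωB97M-V/def2-TZVP on geometries from B3LYP-D3(BJ)/def2-SVP in the gas phase and a barrier is counted from the reactant at its lowest located minimum. The climb comes out as a 13.8 kcal/mol barrier at ωB97M-V/def2-TZVP//B3LYP-D3(BJ)/def2-SVP in the gas phase, in electronic energy, above the reactant at its lowest located minimum.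

Now the kinds of energy, one at a time. Zero-point energy is the vibrational energy that every structure keeps even at absolute zero. With it included, the step has a 12.9 kcal/mol barrier at ωB97M-V/def2-TZVP//B3LYP-D3(BJ)/def2-SVP in the gas phase, in electronic energy with zero-point energy, above the reactant at its lowest located minimum. For the geometry's own method, the barrier, counted from the reactant at its lowest located minimum, moves by 0.9 kcal/mol when electronic energy with zero-point energy takes the place of electronic energy at B3LYP-D3(BJ)/def2-SVP in the gas phase: the two values count as about the same. Enthalpy comes next, with a 12.5 kcal/mol barrier at ωB97M-V/def2-TZVP//B3LYP-D3(BJ)/def2-SVP in the gas phase, in enthalpy, above the reactant at its lowest located minimum. On the same comparison, the barrier, counted from the reactant at its lowest located minimum, falls by 1.3 kcal/mol when enthalpy takes the place of electronic energy at B3LYP-D3(BJ)/def2-SVP in the gas phase. Free energy then gives a 13.5 kcal/mol barrier at ωB97M-V/def2-TZVP//B3LYP-D3(BJ)/def2-SVP in the gas phase, in free energy (harmonic, 1 atm), above the reactant at its lowest located minimum. Treating the low modes differently brings a 13.4 kcal/mol barrier at ωB97M-V/def2-TZVP//B3LYP-D3(BJ)/def2-SVP in the gas phase, in free energy (low modes after Grimme, 1 atm), above the reactant at its lowest located minimum. Changing the standard state leaves a 13.5 kcal/mol barrier at ωB97M-V/def2-TZVP//B3LYP-D3(BJ)/def2-SVP in the gas phase, in free energy (harmonic, 1 M), above the reactant at its lowest located minimum. The low-mode counterpart is a 13.4 kcal/mol barrier at ωB97M-V/def2-TZVP//B3LYP-D3(BJ)/def2-SVP in the gas phase, in free energy (low modes after Grimme, 1 M), above the reactant at its lowest located minimum.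

Next the method changes. On the geometries optimised at B3LYP-D3(BJ)/def2-SVP, the saddle point's and those of the minima on both sides, the barrier in electronic energy above the reactant at its lowest located minimum in the gas phase comes to 13.1 kcal/mol at B3LYP-D3(BJ)/def2-SVP, 13.2 kcal/mol at B3LYP/6-31G(d), 13.3 kcal/mol at B3LYP-D3(BJ)/def2-TZVP, 12.5 kcal/mol at M06-2X/6-311+G(d,p) and 13.8 kcal/mol at ωB97M-V/def2-TZVP. Taking the comparisons singly, going from B3LYP-D3(BJ)/def2-SVP to B3LYP/6-31G(d)//B3LYP-D3(BJ)/def2-SVP, in electronic energy in the gas phase, moves the barrier, counted from the reactant at its lowest located minimum, by 0.1 kcal/mol: the two values count as about the same. Then, going from B3LYP-D3(BJ)/def2-SVP to B3LYP-D3(BJ)/def2-TZVP//B3LYP-D3(BJ)/def2-SVP, in electronic energy in the gas phase, moves the barrier, counted from the reactant at its lowest located minimum, by 0.2 kcal/mol: the two values count as about the same. And for the remaining method, going from B3LYP-D3(BJ)/def2-SVP to M06-2X/6-311+G(d,p)//B3LYP-D3(BJ)/def2-SVP, in electronic energy in the gas phase, moves the barrier, counted from the reactant at its lowest located minimum, by 0.6 kcal/mol: the two values count as about the same.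

Solvent comes last. Going from the gas phase to a conductor-like polarizable continuum model of acetonitrile at B3LYP-D3(BJ)/def2-SVP, in electronic energy, moves the barrier, counted from the reactant at its lowest located minimum, by 0.7 kcal/mol: the two values count as about the same. For the other model of that solvent, going from the gas phase to the SMD (solvation model based on density) continuum model of acetonitrile at B3LYP-D3(BJ)/def2-SVP, in electronic energy, moves the barrier, counted from the reactant at its lowest located minimum, by 0.9 kcal/mol: the two values count as about the same. For the other solvent, going from the gas phase to a conductor-like polarizable continuum model of toluene at B3LYP-D3(BJ)/def2-SVP, in electronic energy, moves the barrier, counted from the reactant at its lowest located minimum, by 0.4 kcal/mol: the two values count as about the same. And for its second model, going from the gas phase to the SMD (solvation model based on density) continuum model of toluene at B3LYP-D3(BJ)/def2-SVP, in electronic energy, moves the barrier, counted from the reactant at its lowest located minimum, by 0.6 kcal/mol: the two values count as about the same.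

Where does the step lead? The step has a reaction energy of 0.2 kcal/mol at ωB97M-V/def2-TZVP//B3LYP-D3(BJ)/def2-SVP in the gas phase, in electronic energy, between the minima at the two ends of the path. It also shows a reaction energy of -0.2 kcal/mol at B3LYP-D3(BJ)/def2-SVP in the gas phase, in electronic energy, between the minima at the two ends of the path.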